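The forecaster had the drawing to work from: `N#CC/[C:1]([CH2:4]C#N)=[O+:6]/[O-:3]>>N#CC/[C:1](=[CH:4]/C#N)[O:6][OH:3]`. It also had the bonds that change, the level and the medium, and it had no number from the calculation. As drawn, from left to right, this step is a 1,4-shift of a hydrogen from the syn alkyl group of a carbonyl oxide to its end oxygen.

Read the left side of the drawing first. C1 carries two arms, each a methylene group ending in a cyano group, and it has a double bond to O6. O6 bears a formal positive charge, and O3, the end oxygen, bears a formal negative charge. C4 is the methylene carbon of one arm, and it holds H4. On the right, the former H4 sits on O3, and neither O6 nor O3 carries a formal charge. The H4-C4 bond breaks and the H4-O3 bond forms. C4-C1 rises to a double bond, and C1-O6 drops to a single bond.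

The forecaster reasoned that the cyano group on C4 should make H4 markedly more acidic. It argued that O3 should take up H4 readily as the negative end of the group. It expected the same cyano group to conjugate with the new double bond and the step to run clearly downhill. It thought the other cyanomethyl arm should raise the reactant slightly. It expected some cost from the cyclic path that the hydrogen must follow. The forecaster judged that the barrier should come out below that of plain alkyl cases. For the geometry, the forecaster pictured H4 roughly midway between C4 and O3. It expected a stretched H4-C4 bond and an H4-O3 bond still somewhat longer than its final value. The forecaster concluded that the transition state should be central, because the step should run downhill and H4 should be acidic.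

For the energies, barriers are counted from the reactant at its lowest located minimum; unless something else is named they are given in electronic energy, in the gas phase, at ωB97M-V/def2-TZVP//B3LYP-D3(BJ)/def2-SVP. What does the climb cost? The calculation gives a barrier of 16.6 kcal/mol in electronic energy above the reactant at its lowest located minimum at ωB97M-V/def2-TZVP//B3LYP-D3(BJ)/def2-SVP in the gas phase. The blind forecast of 14.0 kcal/mol for the barrier in electronic energy above the reactant at its lowest located minimum at ωB97M-V/def2-TZVP//B3LYP-D3(BJ)/def2-SVP in the gas phase came out 2.6 kcal/mol too low. Across the step as a whole, the computed result is a -26.7 kcal/mol reaction energy in electronic energy between the separate, relaxed molecules of the two sides at ωB97M-V/def2-TZVP//B3LYP-D3(BJ)/def2-SVP in the gas phase.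

The saddle point carries a single imaginary frequency of 1523i cm-1. The carbon side of the moving hydrogen shows H4-C4 at 1.10 Å at the reactant end of the path and H4-C4 at 1.35 Å at the transition state. The forecast of 1.32 Å for H4-C4 came out 0.03 Å too short, which counts as a hit. The oxygen side shows H4-O3 at 0.98 Å at the product end of the path and H4-O3 at 1.36 Å at the transition state. The forecast of 1.24 Å for H4-O3 came out 0.12 Å too short.

Next comes the bonding itself: bond orders are Wiberg bond orders in the IAO basis and charges are IAO charges, at B3LYP-D3(BJ)/def2-SVP. The optimised structure has an H4-O3 bond order of 0.38 at the transition state and an H4-C4 bond order of 0.49. H4-O3 has covered 43% of the way to its product bond order, and H4-C4 has covered 45% of the way to its product bond order. In the carbon frame and its oxygen, the saddle point has a C4-C1 bond order of 1.19 and a C1-O6 bond order of 1.40. The two forming and breaking bonds have made 44% of their change in bond order on average. H4-C4 and H4-O3 are about equally far along at the transition state, with a synchronicity of 0.98 at the transition state. Along the path the bonds change in one stage. Turning to the shape of the transition state as a whole, the blind forecast that the transition state would be central holds: this is a central transition state.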